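Take the reaction `COC(=O)[c:8]1nc[cH:4][n:7][n:9]1.[CH:5]#[CH:1]>>COC(=O)[c:8]1nc[cH:4][cH:1][cH:5]1.[N:7]#[N:9]` and read off the reacting atoms: you see C8 of the ring carrying the methyl ester group, with N9 and another ring nitrogen, one without a label, as its neighbours, and you see C4 carrying one hydrogen, with N7 as a neighbour. The step drawn here, read from left to right, is a Diels-Alder reaction of a triazine or pyridazine with an alkyne in which dinitrogen leaves in the same kinetic step. From the saddle point the path followed at this level leads down to the aromatic ring and dinitrogen and passes the bicyclic adduct's geometry without stopping at a minimum. What are the two molecules? The ring is a triazine, six atoms with three nitrogens, and N7 and N9 are bonded to each other in it. The partner is acetylene, with C5 and C1 joined by a triple bond and each carrying one hydrogen. Which bonds form? C8-C5 forms and C4-C1 forms, and the two alkyne carbons span the ring from C8 across to C4. Which bonds break? C8-N9 breaks and N7-C4 breaks, and N7 and N9 leave as dinitrogen, joined by a triple bond. What is new in the six-membered product? It is a pyridine ring with one nitrogen, and C5 and C1 stand in the places of N9 and N7, each bearing its hydrogen. Geometries from B3LYP-D3(BJ)/def2-SVP; on them electronic energies in the gas phase, barriers from the separated molecules. From M06-2X/def2-TZVP to ωB97M-V/def2-TZVP this step's barrier goes from 21.0 kcal/mol to 20.9 kcal/mol: by -0.1 kcal/mol. Its class, 296 steps computed alike, has a median of -0.5 kcal/mol for that change, with eight of ten from -1.0 kcal/mol to -0.1 kcal/mol: this step lies at the upper edge of that span. The class's median move, -0.5 kcal/mol, is slight, and the allowance is what counts; on a next step computed alike the M06-2X/def2-TZVP barrier and the class's median together estimate the barrier that ωB97M-V/def2-TZVP would give, allowance 0.5 kcal/mol: in eight of ten cases or more a counted step stayed within the allowance. The bare distance between this step's two barriers is 0.1 kcal/mol; the class's median added gives a sum of 20.5 kcal/mol, 0.4 kcal/mol away: within the allowance; here the barrier at M06-2X/def2-TZVP taken as it is lies nearer than the sum. This step is one of the 296 steps counted.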